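The ring `C[c:7]1[n:6][n:8][cH:11][n:10][n:3]1` has four nitrogens and two carbons; C7 bears a methyl group and C11 a hydrogen. The alkene `C[C:9](C)=[CH2:4]` has a methylene end, C4, and at its other end C9, which bears two methyl groups. In `CN(C)C(=O)[C:9](C)=[CH2:4]` one of these methyls gives way to a dimethylcarbamoyl group, and nothing else differs. Drawn in full, the methyl member is `C[c:7]1[n:6][n:8][cH:11][n:10][n:3]1.C[C:9](C)=[CH2:4]>>C[C@:7]12[N:6]=[N:8][C@H:11]([N:10]=[N:3]1)[CH2:4][C:9]2(C)C`. Two bonds form, C7-C9 and C11-C4. The changed group stands on C9, an atom that gains a bond.

From the structures one would expect the ring to act as an electron-poor diene and the alkene as the electron-rich partner. The forecaster reasoned that the filled orbital of the alkene would meet the empty orbital of the ring. It thought that a group withdrawing density from the alkene would hinder the step. The two alkyl groups of the methyl member should leave the double bond rich in electrons. The forecaster judged this amide a weak acceptor, but it reasoned that the carbonyl would still lower the filled orbital of the alkene. The forecaster expected the methyl member to have the lower barrier and gave a size for the gap.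

The level is ωB97M-V/def2-TZVP//B3LYP-D3(BJ)/def2-SVP in the gas phase and the energies are given in electronic energy, unless something else is named; a barrier is counted from the separated molecules. The blind forecast that the methyl member would have the lower barrier holds: the barrier in electronic energy above the separated molecules at ωB97M-V/def2-TZVP//B3LYP-D3(BJ)/def2-SVP in the gas phase for the methyl member, 15.4 kcal/mol, is lower than that for the dimethylcarbamoyl member, 18.7 kcal/mol. As for the margin, the blind forecast of 2.5 kcal/mol for the gap by which the methyl member would lie below the other, both barriers taken in electronic energy above the separated molecules at ωB97M-V/def2-TZVP//B3LYP-D3(BJ)/def2-SVP in the gas phase, came out 0.8 kcal/mol too small, which counts as a hit. The barrier in electronic energy above the separated molecules at ωB97M-V/def2-TZVP//B3LYP-D3(BJ)/def2-SVP in the gas phase of the dimethylcarbamoyl member lies 3.3 kcal/mol above that of the methyl member.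

How do the two transition states compare at the atom that carries the change? The bond that C9 gains is C7-C9. By bond order is meant the Wiberg bond order in the IAO basis, at B3LYP-D3(BJ)/def2-SVP. The two members are about the same in the C7-C9 distance, the share of its change in bond order that C7-C9 has made and the share of its change in bond order that C11-C4 has made, all at the transition state.

What of the other new bond, the one between the methylene end and C11? C11-C4 at the transition state of the methyl member, 2.00 Å, is longer than that bond at the transition state of the dimethylcarbamoyl member, 1.95 Å.

How do the two bonds stand within each member? C7-C9 at the transition state of the methyl member, 2.38 Å, is longer than C11-C4, 2.00 Å, and C11-C4 is further along than C7-C9 at the transition state of the methyl member. C7-C9 at the transition state of the dimethylcarbamoyl member, 2.38 Å, is longer than C11-C4, 1.95 Å, and at the transition state of the dimethylcarbamoyl member, C11-C4 is further along than C7-C9.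

Where does the step end? In the drawn product `C[C:9]1(C)[CH2:4][C@H:11]2[N:10]=[N:3][C@:7]1(C)[N:6]=[N:8]2`, N3-N10 and N6-N8 are double bonds, and `CN(C)C(=O)[C@]1(C)C[C@H]2N=N[C@]1(C)N=N2` has the same pair. The reaction energy in electronic energy between the separate, relaxed molecules of the two sides at ωB97M-V/def2-TZVP//B3LYP-D3(BJ)/def2-SVP in the gas phase for the dimethylcarbamoyl member, -18.0 kcal/mol, is higher than that for the methyl member, -23.6 kcal/mol.

How far does the effect hang on the level? The barrier in electronic energy above the separated molecules at B3LYP-D3(BJ)/def2-SVP in the gas phase for the methyl member, 10.6 kcal/mol, is lower than that for the dimethylcarbamoyl member, 12.1 kcal/mol.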